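`C1=C[CH2:6][O:9][CH2:8]CC1`

I start with the bonds. C6-H6 breaks. C8-H8 breaks. H8-H6 forms, and the two hydrogens leave as `[H][H]`. C8-O9 rises to a double bond.

Now the starting structure, `C1=C[CH2:6][O:9][CH2:8]CC1`. It is a seven-membered ring with one oxygen and one carbon-carbon double bond. O9 is flanked by C6 and C8. Each of these two carbons carries one of the departing hydrogens. C6 is also bonded to a carbon of the double bond. C8 is bonded to a saturated ring carbon.

What stays in the ring? I write `C1=C[CH-:6][O+:9]=[CH:8]CC1`. As drawn, O9 bears a positive formal charge and C6 a negative one. The ring keeps its seven members. One molecule has turned into two.

I fix the convention now: unless something else is named, an energy here is an electronic energy at B3LYP-D3(BJ)/def2-SVP in the gas phase, and a barrier is counted from the minimum at the reactant end of the path. The saddle point and the minima on both sides were optimised at that level, and every other level is a single point on those structures.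

My questions are plain. How high is the barrier for this loss of hydrogen? How much does the number differ from one level to another? I commit to no answer yet and take the levels one at a time.

At the geometry's own level the step shows a barrier in electronic energy above the minimum at the reactant end of the path at B3LYP-D3(BJ)/def2-SVP in the gas phase that comes to 70.7 kcal/mol. Next I take away the dispersion term and find a barrier in electronic energy above the minimum at the reactant end of the path at B3LYP/def2-SVP//B3LYP-D3(BJ)/def2-SVP in the gas phase that comes to 72.4 kcal/mol. Then I switch level again and obtain a barrier in electronic energy above the minimum at the reactant end of the path at M06-2X/def2-TZVP//B3LYP-D3(BJ)/def2-SVP in the gas phase that comes to 80.4 kcal/mol. The fourth level yields a barrier in electronic energy above the minimum at the reactant end of the path at ωB97M-V/def2-TZVP//B3LYP-D3(BJ)/def2-SVP in the gas phase that comes to 81.0 kcal/mol.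

Now the reaction energies, in the same order. For the geometry's own level I note a reaction energy in electronic energy between the minima at the two ends of the path at B3LYP-D3(BJ)/def2-SVP in the gas phase that comes to 60.9 kcal/mol. The second level has a reaction energy in electronic energy between the minima at the two ends of the path at B3LYP/def2-SVP//B3LYP-D3(BJ)/def2-SVP in the gas phase that comes to 60.6 kcal/mol. The third comes with a reaction energy in electronic energy between the minima at the two ends of the path at M06-2X/def2-TZVP//B3LYP-D3(BJ)/def2-SVP in the gas phase that comes to 68.9 kcal/mol. The fourth comes with a reaction energy in electronic energy between the minima at the two ends of the path at ωB97M-V/def2-TZVP//B3LYP-D3(BJ)/def2-SVP in the gas phase that comes to 71.8 kcal/mol.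

Only now the shifts of the barrier. Set against B3LYP-D3(BJ)/def2-SVP, B3LYP/def2-SVP//B3LYP-D3(BJ)/def2-SVP raises the barrier, counted from the minimum at the reactant end of the path, by 1.7 kcal/mol, both in electronic energy in the gas phase. Set against B3LYP-D3(BJ)/def2-SVP, M06-2X/def2-TZVP//B3LYP-D3(BJ)/def2-SVP raises the barrier, counted from the minimum at the reactant end of the path, by 9.8 kcal/mol, both in electronic energy in the gas phase. Set against B3LYP-D3(BJ)/def2-SVP, ωB97M-V/def2-TZVP//B3LYP-D3(BJ)/def2-SVP raises the barrier, counted from the minimum at the reactant end of the path, by 10.3 kcal/mol, both in electronic energy in the gas phase.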